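Student: How high is the barrier when the hydroxyl group of `C[C:6](C)=[N:9][CH:5](N)[OH:4]` moves over to the other carbon, and what does the transition state look like?

Tutor: Let us take it the way a forecaster did who saw only the drawn structures. To the forecaster this was a shift of a hydroxyl group from one end of a carbon-nitrogen-carbon unit to the other. The drawing says as much. In the reactant O4 is bonded to C5, which also carries an amino group and a hydrogen, and C5 is joined through N9 to C6, which carries two methyl groups. In the product `C[C:6](C)([OH:4])/[N:9]=[CH:5]/N` the oxygen stands on C6. C5-O4 breaks and C6-O4 forms. C6-N9 drops to a single bond, and C5-N9 rises to a double bond. The reacting atoms O4, C5, N9 and C6 close a ring of four atoms at the saddle point.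

The forecaster reasoned that no helper molecule is at hand, so the oxygen would have to leave C5 and reach C6 in one motion. It thought that the amino group on C5 and the electrons of N9 could steady C5 as the oxygen departs. The forecaster pictured a polarised arrangement in which a cation-like fragment would face a hydroxide-like oxygen. It expected this help to bring the barrier below what a plain shift through such a small ring would cost. The forecaster judged C6 with its two methyl groups to be the reluctant partner, and it expected that to add somewhat to the cost. It also thought the product should be the more stable side. From a polarised step that should release some energy, the forecaster inferred a saddle point midway along the path. Both carbon-oxygen distances should then be stretched alike, and the forming one was expected to be a little longer than the breaking one.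

Now to the calculation, beginning with the geometry. The breaking bond starts as C5-O4 at 1.42 Å at the reactant end of the path. In the optimised saddle point we find C5-O4 at 2.03 Å at the transition state. On this distance: the forecast of 1.95 Å for C5-O4 came out 0.08 Å too short, which counts as a hit. The bond to the new carbon appears there as C6-O4 at 2.11 Å. The forecast of 2.05 Å for C6-O4 came out 0.06 Å too short, which counts as a hit. When the migration is complete, the structure has C6-O4 at 1.43 Å at the product end of the path. The saddle point carries a single imaginary frequency of 531i cm-1, and both carbon-oxygen stretches take part in that motion: C6-O4 makes up 53% of the stretching of the two forming and breaking bonds in the imaginary mode.

How far have the bonds come at this point? A word on the quantities is needed here: the charges are IAO charges and the bond orders are of Wiberg's kind, in the IAO basis, at B3LYP-D3(BJ)/def2-SVP. The two bonds to oxygen show up as C6-O4 with a bond order of 0.34 at the transition state and C5-O4 with a bond order of 0.38. Around the nitrogen the analysis has C6-N9 with a bond order of 1.44 and C5-N9 with a bond order of 1.25. Averaged over the pair of bonds to oxygen, the two forming and breaking bonds have made 47% of their change in bond order on average. As for where the saddle point lies along the path, the blind forecast that the transition state would be central holds: the saddle point is central.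

The oxygen itself can be followed through its charge, with -0.56 e on O4 at the reactant end of the path and then -0.72 e on O4 at the transition state.

That leaves your question about the height. The convention comes ahead of any energy: unless something else is named, an energy here is an electronic energy at ωB97M-V/def2-TZVP on geometries from B3LYP-D3(BJ)/def2-SVP in the gas phase, and a barrier is counted from the minimum at the reactant end of the path. Between its two ends the step has a reaction energy of -7.0 kcal/mol in electronic energy between the minima at the two ends of the path at ωB97M-V/def2-TZVP//B3LYP-D3(BJ)/def2-SVP in the gas phase. The climb to the four-membered saddle point comes out as a barrier of 52.0 kcal/mol in electronic energy above the minimum at the reactant end of the path at ωB97M-V/def2-TZVP//B3LYP-D3(BJ)/def2-SVP in the gas phase. Set against that number, the blind forecast of 35.0 kcal/mol for the barrier in electronic energy above the minimum at the reactant end of the path at ωB97M-V/def2-TZVP//B3LYP-D3(BJ)/def2-SVP in the gas phase came out 17.0 kcal/mol too low.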